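A: The forecaster could see the two drawn structures, the list of bonds that change and the question asked. It saw no number from any calculation.

B: Then set out what anyone can read from the drawings.

A: The reactant is `CCCC(O)C(N)=O`, with labels `C[CH2:9]CC(O)[C:3](N)=[O:8]`. The product is `C[CH:9]1CC(O)[C:3]1(N)[OH:8]`. C9 carries a methyl group and the hydrogen H9. C3 is the amide carbon, bonded to O8 and to the amino group. Between C9 and C3 stand a methylene carbon and the carbon with the hydroxyl group.

B: And the bonds?

A: C9-C3 forms, so a ring of four carbons closes. O8-H9 forms. C9-H9 breaks. C3-O8 drops to a single bond. The reacting atoms C9, H9, O8 and C3 themselves make a ring of four atoms.

B: How did the forecaster reason toward a barrier?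

A: The forecaster reasoned that the carbon-hydrogen bond to be broken has nothing next to it that would help. It thought that the amide nitrogen steadies the carbonyl group, and that this support would have to be given up as C3 takes on a fourth neighbour. It expected the small ring to add its own cost on the product side. The forecaster concluded that the barrier would be the one it thought typical for such an unassisted addition, with the cost of the ring on top.

B: And the look of the transition state?

A: The forecaster assumed that the product would stand above the reactant in energy. It reasoned that the transition state should therefore look like the product and be late. It expected the new carbon-carbon contact to be short there, with the hydrogen substantially handed over and the carbon-hydrogen bond stretched.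

B: Good. Before any number, say whose the numbers are.

A: Here is that statement.

Bond orders (Wiberg, IAO basis) and IAO charges are ours, at B3LYP-D3(BJ)/def2-SVP on the geometries of the RGD1 data set. The saddle point and the energies are that set's own: electronic energies at B3LYP-D3/TZVP in the gas phase, each side as the set optimised it. The set assigned the saddle point to this reaction with a trained classifier, and it reports no path followed from it at a DFT level.

B: What does the geometry at the saddle point look like?

A: The calculation gives 2.52 Å for C9-C3 and 1.03 Å for O8-H9 and 1.88 Å for C9-H9 at the transition state.

B: And the bond orders for the carbon-carbon bond and the oxygen-hydrogen bond?

A: For these two bonds, the bond order of C9-C3 at the transition state, 0.23, is smaller than that of O8-H9, 0.63. The breaking bond shows a bond order of 0.17 for C9-H9 at the transition state, and the carbonyl bond shows a bond order of 1.18 for C3-O8.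

B: How far has each bond come, as a share of its change?

A: On the ring closure: C9-C3 stands at 25% of its change in bond order. On the two bonds to hydrogen: O8-H9 stands at 72% of its change in bond order, and C9-H9 stands at 82% of its change in bond order. As an average, the three forming and breaking bonds have made 60% of their change in bond order on average. The calculation also gives a synchronicity of 0.71 at the transition state.

B: Where does the charge sit?

A: The calculation puts a charge of -0.46 e on C9 at the transition state and a charge of 0.34 e on H9. On the carbonyl group it puts a charge of -0.49 e on O8 and a charge of 0.41 e on C3.

B: Now the energies.

A: The calculation gives a barrier above the reactant that comes to 86.0 kcal/mol. For the two sides it gives a reaction energy that comes to 33.9 kcal/mol. For the way back it gives a reverse barrier above the product that comes to 52.1 kcal/mol.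

B: Then the verdicts, item by item. The new carbon-carbon bond?

A: On C9-C3: the blind forecast of 2.10 Å for C9-C3 at the transition state is 0.42 Å shorter than the calculated value.

B: The breaking bond?

A: On C9-H9: the forecast of 1.40 Å for C9-H9 is 0.48 Å shorter than the calculated value.

B: The position of the transition state?

A: On its position: the blind forecast that the transition state would be late does not hold: this is a central transition state.

B: And the height?

A: On the barrier: the blind forecast of 68.0 kcal/mol for the barrier lies 18.0 kcal/mol under the calculated value.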